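The bonds that have to be made and broken are named below by the atom labels of the reaction as drawn: `CC[C:5]#[N+:4][N-:9]C.CO[C:2](C)=[CH2:8]>>CC[C:5]1=[N:4][N:9](C)[C@:2](C)(OC)[CH2:8]1`. The step drawn here, read from left to right, is a 1,3-dipolar cycloaddition of a nitrile imine to an alkene.

The nitrile imine is `CC[C:5]#[N+:4][N-:9]C`, an open chain of C5, N4 and N9, with a triple bond C5-N4, a formal positive charge on N4 and a formal negative charge on N9. An ethyl group stands on C5 and a methyl group on N9. The alkene is the enol ether `CO[C:2](C)=[CH2:8]`. Its double bond C8-C2 joins a terminal methylene carbon, C8, to C2, and C2 bears a methyl group and a methoxy group. The product side holds one neutral molecule, `CC[C:5]1=[N:4][N:9](C)[C@:2](C)(OC)[CH2:8]1`, with a five-membered ring of C5, N4, N9, C2 and C8. Two bonds are new on that side: C5-C8 forms between the carbon of the former triple bond and the methylene end, and N9-C2 forms between the methyl-bearing nitrogen and the substituted alkene carbon. C8-C2 drops to a single bond, and C5-N4 is drawn as a double bond in the ring. No bond between two atoms is gone on the product side. The formal charges on N4 and N9 are absent from the product. C2 carries four different groups in the ring, and the drawing gives it one configuration.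

The geometries, the harmonic frequencies and the energies all come from one level, B3LYP-D3(BJ)/def2-SVP in the gas phase; both reaction energies are differences between the separate, relaxed molecules of the two sides, product side less reactant side; the class is one in which two molecules become one. For this step the calculation gives a reaction energy of -64.5 kcal/mol in electronic energy and of -60.0 kcal/mol with zero-point energy: its correction is +4.5 kcal/mol. The correction is a change in zero-point energy, the energy that every vibration keeps even at absolute zero: two molecules end as one, so free motion has turned into further vibrations, and the product side holds more zero-point energy. Class aside, over 22,029 computed steps in which two molecules become one, none larger than 28 non-hydrogen atoms, around a median of +4.5 kcal/mol, four in five of the corrections lie from +3.4 kcal/mol to +5.6 kcal/mol; so a step of no known class is estimated by its electronic reaction energy plus 4.5 kcal/mol, with 1.1 kcal/mol as the margin. That count is mostly of cycloadditions, though, and a whole class of any kind can lie outside its margin. Set apart as this class, 324 counted steps show a median correction of +5.7 kcal/mol, with +4.5 kcal/mol to +6.3 kcal/mol for four in five; this step's own correction lies at the lower end of that range. The class's rule gives a further step's reaction energy with zero-point energy as its electronic reaction energy plus 5.7 kcal/mol, give or take 1.2 kcal/mol (how far that range reaches from its median); neither margin says how accurate a reaction energy is at this level: each measures the spread of the correction. On this step the rule by the count of molecules gives -60.0 kcal/mol, which is the computed value to the tenth. By the class's median, -64.5 kcal/mol plus 5.7 kcal/mol, the estimate for this step is -58.8 kcal/mol: a gap of 1.2 kcal/mol to the computed -60.0 kcal/mol, inside the class's margin of 1.2 kcal/mol; on this step the rule by the count of molecules is the closer of the two.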